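Let us begin at the reactant end of the path, with both partners on the whiteboard and every drawn bond in place. The step as drawn is `C[N-:6][N+:9]#[C:5]C(F)(F)F.c1cc([C:3]#[CH:4])co1>>C[n:6]1[n:9][c:5](C(F)(F)F)[cH:4][c:3]1-c1ccoc1`. The step drawn here, read from left to right, is a 1,3-dipolar cycloaddition of a nitrile imine to an alkyne.

Take the left-hand partner, `C[N-:6][N+:9]#[C:5]C(F)(F)F`, and read along the three atoms N6, N9 and C5. N6 carries the methyl group and a formal negative charge. N9 stands in the middle with a formal positive charge. C5 is joined to N9 by a triple bond and carries the trifluoromethyl group. Now the other partner, `c1cc([C:3]#[CH:4])co1`. Here C3 and C4 are joined by a triple bond, C4 bears a hydrogen, and C3 is bonded to a carbon of the five-membered oxygen ring.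

Next we draw the product, `C[n:6]1[n:9][c:5](C(F)(F)F)[cH:4][c:3]1-c1ccoc1`. Two bonds form, C5-C4 and N6-C3, and each joins atoms that began in separate partners. A new five-membered ring stands on the board, made of N6, N9, C5, C4 and C3. The methyl group remains on N6, the trifluoromethyl group remains on C5, and the oxygen ring remains on C3, with C4 and its hydrogen between those two ring carbons. These two forming bonds are what we keep our eyes on from here.

We need a common footing for the numbers: here the level is B3LYP-D3(BJ)/def2-SVP in the gas phase, energies are told in electronic energy and a barrier is measured from the complex of the two partners, save where something else is named. By bond order is meant the Wiberg bond order in the IAO basis, by charge the IAO charge.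

Let us put our fingers on the atom pairs C5, C4 and N6, C3: once 2% of the stretch of the path in which the bonds change lies behind, the electronic energy at B3LYP-D3(BJ)/def2-SVP in the gas phase has come to 7.0 kcal/mol above the complex of the two partners; C5-C4 measures 2.51 Å (bond order 0.09), N6-C3 measures 2.74 Å (0.06).

Where does the transition state lie? The transition state is reached at 17% of the stretch of the path in which the bonds change. How high is that saddle point? The calculation gives an 8.4 kcal/mol barrier at B3LYP-D3(BJ)/def2-SVP in the gas phase, in electronic energy, above the complex of the two partners. Beside it we write an 11.8 kcal/mol barrier at ωB97M-V/def2-TZVP//B3LYP-D3(BJ)/def2-SVP in the gas phase, in electronic energy, above the complex of the two partners. How far have the two forming bonds come at the transition state? Early or late is judged here by the bond orders: on average the two forming bonds have come 14% of their way at the transition state (early under 40%, late over 60%), which makes it early; the place on the way, in per cent of the stretch, is a second measure.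

Do C5-C4 and N6-C3 change together or one after the other? Along the path N6-C3 lags behind C5-C4. On the stretch itself, C5-C4 reaches half of its change at 40% of the stretch of the path in which the bonds change, and N6-C3 reaches half of its change at 60% of that stretch. Along the path the bonds change in one stage.

Then we read C5-C4 and N6-C3 again: once 97% of the stretch of the path in which the bonds change lies behind, the electronic energy at B3LYP-D3(BJ)/def2-SVP in the gas phase has come to 85.9 kcal/mol below the complex of the two partners; C5-C4 measures 1.45 Å (bond order 1.27), N6-C3 measures 1.50 Å (1.13). The path goes on beyond the point at 97% of that stretch: the energy there is still 24.1 kcal/mol above the minimum at the product end of the path. For the whole step we write down a reaction energy of -110.0 kcal/mol at B3LYP-D3(BJ)/def2-SVP in the gas phase, in electronic energy, between the minima at the two ends of the path.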